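Start from the groups on and next to the reacting atoms in `CO/[CH:7]=[CH:3]/[CH2:8][B:5](OC)OC.[CH2:6]=[O:2]>>CO[C@H:7]([CH:3]=[CH2:8])[CH2:6][O:2][B:5](OC)OC`. The step drawn here, read from left to right, is an allylboration of an aldehyde. The boron partner carries a chain of three carbons: C7, C3 and C8. C7 bears a methoxy group and one hydrogen and is double-bonded to C3, which bears one hydrogen. The double bond is drawn trans, with the methoxy group on one side and C8 on the other. C8 is a methylene carbon, single-bonded to C3 and to B5. Besides C8, B5 bears two methoxy groups, giving boron three substituents and no formal charge. The other partner is formaldehyde: C6 bears two hydrogens and is double-bonded to O2.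

Two bonds form and one breaks. C7-C6 is a new carbon-carbon bond, joining the methoxy-bearing end of the chain to the aldehyde carbon. B5-O2 is a new bond from boron to the aldehyde oxygen. C8-B5 breaks. Three other bonds change order: C3-C8 rises to a double bond, C7-C3 drops to a single bond, and O2-C6 drops to a single bond. At the saddle point the six reacting atoms, C7, C3, C8, B5, O2 and C6, form a ring, a chair.

New in the product: C7 is a stereocentre bearing methoxy, hydrogen, a terminal vinyl group and C6, and boron bears three oxygens, with O2 linking it to C6.

On geometries from B3LYP-D3(BJ)/def2-SVP throughout: electronic energies in the gas phase, with barriers from the complex of the two partners. Counted from the separated molecules this step's barrier at B3LYP-D3(BJ)/def2-SVP is negative, -2.2 kcal/mol: the two first bind to a complex 9.9 kcal/mol below them, and the saddle point still lies below where they started; so the barriers here count from that complex. One caution: in a basis of this size each partner borrows the other's basis functions once the two are close, which lowers the complex and the transition state by a few kcal/mol against the separated molecules (basis-set superposition). This step's barrier reads 7.7 kcal/mol at B3LYP-D3(BJ)/def2-SVP and 10.5 kcal/mol at B3LYP-D3(BJ)/def2-TZVP, a move by +2.8 kcal/mol. Over 112 steps of the class, computed alike, that change has a median of +3.2 kcal/mol; its middle eight tenths run from +2.5 kcal/mol to +3.6 kcal/mol: this step lies inside that span. What to allow for on a next step of this class computed alike: 0.7 kcal/mol around the barrier at B3LYP-D3(BJ)/def2-SVP with the class's median added, as in eight of ten or more of these steps. For this step too the sum came within the allowance: 10.9 kcal/mol, 0.4 kcal/mol from its barrier at B3LYP-D3(BJ)/def2-TZVP; with nothing added the two barriers lie 2.8 kcal/mol apart; this step is itself among the 112 steps counted.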